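`N#Cc1cccc([N:3]=[N+:4]=[N-:8])c1.N#C[C:1]#[C:7]C#N>>N#Cc1cccc(-[n:3]2[n:4][n:8][c:7](C#N)[c:1]2C#N)c1`

`C[Si](C)(C)[N:3]=[N+:4]=[N-:8].N#C[C:1]#[C:7]C#N>>C[Si](C)(C)[n:3]1[n:4][n:8][c:7](C#N)[c:1]1C#N`

Each of the two reactions drawn here, read from left to right, is a 1,3-dipolar cycloaddition of an azide to an alkyne.

The 3-cyanophenyl member and the trimethylsilyl member share the alkyne and the azide unit. The alkyne is the same molecule in each reaction: C1 and C7 are joined by a triple bond, and each of these two carbons carries one cyano group. The azide unit is a chain of three nitrogen atoms, N3, N4 and N8, with a positive formal charge drawn on the central N4 and a negative one on the terminal N8. In both reactions two bonds form, N3-C1 and N8-C7, and no bond is drawn as breaking. The new bonds join the two ends of the azide chain to the two alkyne carbons, so a ring of five atoms closes: N3, N4, N8, C7 and C1. C1-C7, drawn triple in the alkyne, is a ring bond in the product. The one group that is changed sits on N3, an atom that gains a bond. In the 3-cyanophenyl member, N3 is bonded to a carbon of a benzene ring, and a cyano group stands at the meta position of that ring. In the trimethylsilyl member, N3 is bonded to a silicon atom that bears three methyl groups. Each product is a neutral triazole with a cyano group on C1 and on C7, and with the changed group still on N3.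

The energies at both levels rest on the geometries optimised at B3LYP-D3(BJ)/def2-SVP; the kind of energy and the medium stay the same throughout: electronic energy, in the gas phase; the zero of both barriers is the separated molecules; no lower barrier is named where the two lie within 1.0 kcal/mol.

At B3LYP/def2-SVP the calculation gives 21.0 kcal/mol for the 3-cyanophenyl member and 18.8 kcal/mol for the trimethylsilyl member, a gap of 2.2 kcal/mol with the trimethylsilyl member as the lower.

The barriers at B3LYP-D3(BJ)/def2-SVP are 13.8 kcal/mol for the 3-cyanophenyl member and 11.0 kcal/mol for the trimethylsilyl member: the trimethylsilyl member has the lower barrier, by 2.8 kcal/mol.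

The 3-cyanophenyl member's barrier moves by -7.2 kcal/mol from B3LYP/def2-SVP to B3LYP-D3(BJ)/def2-SVP, the trimethylsilyl member's by -7.8 kcal/mol; the gap, the trimethylsilyl member's barrier less the 3-cyanophenyl member's, goes from -2.2 kcal/mol to -2.8 kcal/mol: a move of 0.6 kcal/mol.

Taking the counted pairs of the class together, 510 pairs of 385 reactions, the sizes of the moves have these medians: 6.4 kcal/mol for a barrier, 0.6 kcal/mol for a gap; for eight of ten gaps the move is 1.4 kcal/mol or less; 263 of the pairs have a gap that is called at B3LYP/def2-SVP: at B3LYP-D3(BJ)/def2-SVP the order is kept in 197 of these, turned round in 7 and too close to call in 59; this pair is among those counted.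

If a further pair of this class is in question, the estimate of the gap at B3LYP-D3(BJ)/def2-SVP is the gap at B3LYP/def2-SVP, to within 1.4 kcal/mol in eight cases of ten; against a gap's 0.6 kcal/mol, a barrier's own median move is 6.4 kcal/mol: twice as much or more; what is counted is what the change of level does to a pair's gap, not the error of either level.

For this pair the gap's move is 0.6 kcal/mol: within the 1.4 kcal/mol that covers eight cases of ten; the trimethylsilyl member has the lower barrier at B3LYP/def2-SVP and at B3LYP-D3(BJ)/def2-SVP alike: the order holds.

How often such an estimate holds was counted on some computed cases of the class; for further cases it may hold less often.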